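`C[C:5](C#N)=[CH2:1].O=[N+]([O-])c1ccc([C:7](=[O:9])[O:3][OH:10])cc1`

Note to self: start from the drawing. C5 carries a methyl group and a cyano group, and C1 at the other end of the double bond is a bare methylene end. In the other partner O10 sits at the end of the peroxy chain with H10 on it. O3 links it to C7, and C7 bears the carbonyl oxygen O9 and a ring with a nitro group para to it.

The reaction as drawn: `C[C:5](C#N)=[CH2:1].O=[N+]([O-])c1ccc([C:7](=[O:9])[O:3][OH:10])cc1>>C[C@@:5]1(C#N)[CH2:1][O:10]1.O=[N+]([O-])c1ccc([C:7]([OH:9])=[O:3])cc1`.

The step drawn here, read from left to right, is an epoxidation of an alkene by a peracid (the Prilezhaev reaction).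

Read off the two sides: C1-O10 and C5-O10 form, O10-O3 and O10-H10 break, and H10-O9 forms. C1-C5 drops to a single bond, O3-C7 rises to a double bond and C7-O9 drops to a single bond. C1, C5 and O10 end up in one ring.

The forecaster reasoned that the cyano group would pull density out of the double bond. The forecaster argued that the nitro group should make the peroxy acid a better electrophile. That should bring the barrier down somewhat. The forecaster expected a barrier above that of a simple alkene with the same oxidant. The forecaster reasoned that a weak oxygen-oxygen bond, a carbon-carbon pi bond and the O10-H10 bond would be traded for two carbon-oxygen bonds plus the strong H10-O9 bond. That exchange should run strongly downhill despite the three-membered ring. Lost conjugation between the cyano group and the alkene should cost some of it.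

Now the numbers, and first what they mean.

Unless the sentence names something else, read every energy as electronic energy at ωB97M-V/def2-TZVP on geometries from B3LYP-D3(BJ)/def2-SVP in the gas phase and every barrier as measured from the separated molecules.

The calculation gives a 26.4 kcal/mol barrier at ωB97M-V/def2-TZVP//B3LYP-D3(BJ)/def2-SVP in the gas phase, in electronic energy, above the separated molecules.

The blind forecast of 21.0 kcal/mol for the barrier in electronic energy above the separated molecules at ωB97M-V/def2-TZVP//B3LYP-D3(BJ)/def2-SVP in the gas phase turned out 5.4 kcal/mol too low.

Same saddle point, other kinds of energy, one at a time. Zero-point energy is the next term, with a 26.2 kcal/mol barrier at ωB97M-V/def2-TZVP//B3LYP-D3(BJ)/def2-SVP in the gas phase, in electronic energy with zero-point energy, above the separated molecules. Enthalpy brings a 26.2 kcal/mol barrier at ωB97M-V/def2-TZVP//B3LYP-D3(BJ)/def2-SVP in the gas phase, in enthalpy, above the separated molecules. Free energy comes next, at a 37.4 kcal/mol barrier at ωB97M-V/def2-TZVP//B3LYP-D3(BJ)/def2-SVP in the gas phase, in free energy (harmonic, 1 atm), above the separated molecules.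

The treatment after Grimme gives each vibration an entropy between that of a harmonic oscillator and that of a free rotor, closer to the rotor the softer the vibration, while zero-point energy and enthalpy stay harmonic. With it the barrier reads as a 39.1 kcal/mol barrier at ωB97M-V/def2-TZVP//B3LYP-D3(BJ)/def2-SVP in the gas phase, in free energy (low modes after Grimme, 1 atm), above the separated molecules.

Then the standard state. The harmonic treatment has a 35.5 kcal/mol barrier at ωB97M-V/def2-TZVP//B3LYP-D3(BJ)/def2-SVP in the gas phase, in free energy (harmonic, 1 M), above the separated molecules. The Grimme treatment has a 37.2 kcal/mol barrier at ωB97M-V/def2-TZVP//B3LYP-D3(BJ)/def2-SVP in the gas phase, in free energy (low modes after Grimme, 1 M), above the separated molecules.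

Where does the count begin? The calculation also has a 32.2 kcal/mol barrier at ωB97M-V/def2-TZVP//B3LYP-D3(BJ)/def2-SVP in the gas phase, in electronic energy, above the complex of the two partners. The same start yields a 32.2 kcal/mol barrier at ωB97M-V/def2-TZVP//B3LYP-D3(BJ)/def2-SVP in the gas phase, in free energy (harmonic, 1 atm), above the complex of the two partners.

For the distance between the two zeros, counted from the complex of the two partners the barrier in electronic energy at B3LYP-D3(BJ)/def2-SVP in the gas phase is 8.0 kcal/mol higher than counted from the separated molecules. The depth of the complex is no sharp number here: in a double-zeta basis close partners borrow each other's basis functions, and that lowers both the complex and the transition state by a few kcal/mol against the separated molecules.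

Last, where the step leads. The step ends at a -52.2 kcal/mol reaction energy at ωB97M-V/def2-TZVP//B3LYP-D3(BJ)/def2-SVP in the gas phase, in electronic energy, between the minima at the two ends of the path. Next comes a -52.3 kcal/mol reaction energy at B3LYP-D3(BJ)/def2-SVP in the gas phase, in electronic energy, between the minima at the two ends of the path. The step also has a -47.7 kcal/mol reaction energy at ωB97M-V/def2-TZVP//B3LYP-D3(BJ)/def2-SVP in the gas phase, in electronic energy, between the separate, relaxed molecules of the two sides.

The blind forecast of -52.0 kcal/mol for the reaction energy in electronic energy between the separate, relaxed molecules of the two sides at ωB97M-V/def2-TZVP//B3LYP-D3(BJ)/def2-SVP in the gas phase turned out 4.3 kcal/mol too low.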